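Which bonds have to be made and broken in `O=C(C(F)(F)F)[C:9]#[N+:5][S-:1].CO[C@@H](C)[CH:3]=[O:4]>>CO[C@@H](C)[C@H:3]1[C:9](C(=O)C(F)(F)F)=[N:5][S:1][O:4]1`, and what sits at the reacting atoms?

Two bonds have to be made, C9-C3 and S1-O4. The bonds given up are one bond each of two multiple bonds: C3-O4 drops to a single bond, and C9-N5 goes from the triple bond drawn on the left to the double bond drawn on the right.

The step drawn here, read from left to right, is a 1,3-dipolar cycloaddition of a nitrile sulfide to a carbonyl group.

This way round is one of two ways in which these two partners could add; calculation alone does not settle which way such partners take in an experiment.

Take the left-hand molecule, `O=C([C:9]#[N+:5][S-:1])C(F)(F)F`. Its reacting chain runs C9, N5, S1, with a formal positive charge on N5 and a formal negative charge on S1. C9 also bears a carbonyl group, and the carbon of that carbonyl group carries a trifluoromethyl group. The other molecule, `CO[C@@H](C)[CH:3]=[O:4]`, is an aldehyde: C3 is double-bonded to O4 and carries one hydrogen and a stereogenic carbon, which in turn bears a methoxy group and a methyl group. The product, `CO[C@@H](C)[C@@H:3]1[O:4][S:1][N:5]=[C:9]1C(=O)C(F)(F)F`, is a five-membered ring running C3, C9, N5, S1, O4 and back to C3, and it carries no formal charges. C3 is a new stereocentre in the product, drawn with a defined configuration.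

Every barrier is taken from the separated molecules; a solvent model enters by single points alone, on the geometries optimised in the gas phase; every barrier here is an electronic energy at B3LYP-D3(BJ)/def2-SVP.

For this step the calculation gives a barrier of 6.3 kcal/mol in the gas phase and of 8.2 kcal/mol in a conductor-like polarizable continuum model of acetonitrile; the shift with the change of medium is +1.9 kcal/mol.

In the class as counted, 49 steps, the barrier shifts by a median of +3.8 kcal/mol, in eight of ten steps by +2.1 kcal/mol to +5.4 kcal/mol; this step does not belong to those counted and lies below that span; most steps with a note of their own were left out of such counts, and so was this one.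

As for a further step of this class, the barrier in the gas phase plus 3.8 kcal/mol serves as the estimate of the one in the conductor-like model of acetonitrile, plus or minus 1.7 kcal/mol (so far does the span reach from its median); what the margin covers is the shift's spread among the counted steps, not a model's error.

This step's barrier by the rule is 6.3 kcal/mol plus 3.8 kcal/mol, which is 10.1 kcal/mol; the calculation in the conductor-like model of acetonitrile gives 8.2 kcal/mol, a distance of 1.9 kcal/mol, outside the margin; the barrier in the gas phase, left as it is, lies just as far from the value computed in the conductor-like model of acetonitrile, 1.9 kcal/mol.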